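Student: If I know the median barrier of a whole class of reactions, how much does that tell me about one particular reaction?

How far can a class's median stand in for one of its members? Let us walk through one reaction and see what the count says, beginning with the drawings.

The two starting molecules are `C[C:5](O)=[O:6]` and `N[C:3](N)=[NH:2]`. In one, C5 carries a methyl group, a hydroxyl group and a double bond to O6. In the other, C3 carries two amino groups and a double bond to N2. The product is `C[C@:5]1(O)[O:6][C:3](N)(N)[NH:2]1`, a ring of four atoms as drawn. To get there, C5-N2 forms and O6-C3 forms. C5-O6 drops to a single bond, and C3-N2 drops to a single bond as well. At the transition state the reacting atoms form a ring of four atoms.

By what is this reaction sorted among others?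

What makes these reactions one class: C5-N2 and O6-C3 form, and C5-O6 and C3-N2 change their bond order; two reactant molecules; the RGD1 data set, computed anew at B3LYP-D3(BJ)/def2-SVP. Nothing else is shared by rule. The numbers of the class are counted over the 34 reactions of this class from the RGD1 data set that we have computed anew, each with a path of our own that joins its two ends.

Now the lengths. How far apart are O6 and C3 at the saddle points counted here? The count has a median O6-C3 length of 1.83 Å at the transition states of the class and a 90th-percentile O6-C3 length of 2.16 Å. What does that say for our own reaction before its saddle point is looked at? For one new bond, the class card's estimate of 1.98 Å for C5-N2 at the transition state, made without this reaction, came out 0.47 Å too long. For the other, the class card's estimate of 1.82 Å for O6-C3 at the transition state, made without this reaction, came out 0.36 Å too short. The optimised saddle point itself shows 1.51 Å for C5-N2 and 2.18 Å for O6-C3 at the transition state.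

Which of the two new bonds has come further there? A word on the yardstick is needed for that: the bond orders are of Wiberg's kind, in the IAO basis, at B3LYP-D3(BJ)/def2-SVP. By that yardstick, at the transition state, O6-C3 is less advanced than C5-N2. As for its place along the path, this is a central transition state.

Only now the energies, and a convention goes with them: what follows is electronic energy at ωB97M-V/def2-TZVP on geometries from B3LYP-D3(BJ)/def2-SVP in the gas phase wherever nothing else is named, with each barrier counted from the complex of the two partners.

The anchor is a median barrier of the class of 41.6 kcal/mol in electronic energy above the complex of the two partners. Toward the upper end of the spread stands a 90th-percentile barrier of the class of 57.0 kcal/mol. A median is a median, and it is not this reaction's barrier. What does the card say for our reaction, then? Here, the class card's estimate of 41.2 kcal/mol for the barrier in electronic energy above the complex of the two partners at ωB97M-V/def2-TZVP//B3LYP-D3(BJ)/def2-SVP in the gas phase, made without this reaction, came out 0.9 kcal/mol too low. How good is such a stand-in over the whole count? Testing it gives a mean absolute error of 10.0 kcal/mol for the card's own estimate of the barrier in electronic energy (the median of the other members), each member left out in turn. Counted another way, for 18% of the members the left-out estimate lies within two kcal/mol of the calculated barrier.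

What remains is the reaction's own calculation. For the climb from the complex to the saddle point it finds a barrier of 42.1 kcal/mol in electronic energy above the complex of the two partners at ωB97M-V/def2-TZVP//B3LYP-D3(BJ)/def2-SVP in the gas phase. And where does the path end? The count has a median reaction energy of the class of 15.1 kcal/mol in electronic energy. Our own reaction comes with a reaction energy of 26.8 kcal/mol in electronic energy between the minima at the two ends of the path at ωB97M-V/def2-TZVP//B3LYP-D3(BJ)/def2-SVP in the gas phase.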